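`C/[N:6]=[N+:9](\C)[N-:4]C.FC(F)(F)[C:5]#[CH:7]>>C[N:6]1[N:9](C)[N:4](C)[C:5](C(F)(F)F)=[CH:7]1`

`C/[N:6]=[N+:9](\C)[N-:4]C.Cl[C:5]#[CH:7]>>C[N:6]1[N:9](C)[N:4](C)[C:5](Cl)=[CH:7]1`

The two reactions drawn here belong to one class: read from left to right, each is a 1,3-dipolar cycloaddition of an azimine to an alkyne.

Same in both: the azimine, an open chain of three nitrogens, N6, N9 and N4, with one methyl group on each. As drawn, N6 is doubly bonded to N9, N9 carries the positive formal charge and N4 the negative one. The partner is a terminal alkyne, with a hydrogen on C7 and the substituent on C5. Two bonds form, N6-C7 and N4-C5, and no bond breaks. N6-N9 drops to a single bond, and the triple bond C7-C5 ends up as a double bond. The two ends of the nitrogen chain are now tied to the two alkyne carbons. What differs is one group on C5: a trifluoromethyl group in the trifluoromethyl member, a chlorine atom in the chloro member. That group stands directly on a reacting atom, the one that takes on the new bond to N4. Each product is a neutral five-membered ring of N6, N9, N4, C5 and C7, with a methyl group on every nitrogen and the hydrogen on C7.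

Gaps of 1.0 kcal/mol or less are left uncalled; the kind of energy and the medium stay the same throughout: electronic energy, in the gas phase; for either member a barrier is the height above the separated molecules; one set of geometries, from B3LYP-D3(BJ)/def2-SVP, serves both levels.

The trifluoromethyl member's barrier stands at 19.1 kcal/mol and the chloro member's at 24.8 kcal/mol at M06-2X/def2-TZVP; the trifluoromethyl member's is the lower by 5.7 kcal/mol.

At ωB97M-V/def2-TZVP the calculation gives 19.2 kcal/mol for the trifluoromethyl member and 24.6 kcal/mol for the chloro member: the trifluoromethyl member has the lower one, by 5.4 kcal/mol.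

From M06-2X/def2-TZVP to ωB97M-V/def2-TZVP the trifluoromethyl member's barrier moves by +0.1 kcal/mol and the chloro member's by -0.2 kcal/mol; taken as the chloro member's barrier less the trifluoromethyl member's, the gap is +5.7 kcal/mol at M06-2X/def2-TZVP and +5.4 kcal/mol at ωB97M-V/def2-TZVP, a move of 0.3 kcal/mol.

Over 570 counted pairs, made of 377 reactions of this class, the sizes of the moves have these medians: 1.0 kcal/mol for a barrier, 0.4 kcal/mol for a gap; for eight of ten gaps the move is 0.8 kcal/mol or less; counted over the 402 pairs whose gap is called at M06-2X/def2-TZVP: the same order at ωB97M-V/def2-TZVP in 358, the other order in none, too close to call in 44; this pair is among those counted.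

As for a further pair of this class, what the gap is at M06-2X/def2-TZVP serves as the estimate at ωB97M-V/def2-TZVP, and 0.8 kcal/mol is what eight of ten keep within; the barriers themselves move at least twice as far: 1.0 kcal/mol in the median against 0.4 kcal/mol; the 0.8 kcal/mol comes from the spread of the gaps' moves and holds nothing of the error of either level.

This pair's own move of the gap, 0.3 kcal/mol, lies within the 0.8 kcal/mol of eight in ten; the pair's order holds: the trifluoromethyl member has the lower barrier at M06-2X/def2-TZVP and at ωB97M-V/def2-TZVP.

How often such an estimate holds was counted on some computed cases of the class; for further cases it may hold less often.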